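Notes to self on what "the barrier" means for this cycloaddition. Start with the drawing: `C/[N+:4]([CH2-:1])=[CH:9]\C#N.C1CC1[C:5]#[CH:3]>>C[N:4]1[CH2:1][C:5](C2CC2)=[CH:3][C@@H:9]1C#N`. In the ylide `[CH2-:1]/[N+:4](C)=[CH:9]/C#N`, N4 carries a methyl group and a formal positive charge, C1 is a bare methylene end with the formal negative charge, and C9 bears the cyano group. In the alkyne `[CH:3]#[C:5]C1CC1`, C5 bears the cyclopropyl ring and C3 has only a hydrogen. C9-C3 forms and C1-C5 forms, which gives the ring of `CN1CC(C2CC2)=C[C@@H]1C#N`.

Before any numbers, the blind forecast. The forecaster reasoned that the cyano group stabilises the ylide and would push the barrier up against an unstabilised one. It thought that the cyclopropyl group would leave the alkyne without a strong acceptor, so a middling barrier was expected. For the reaction energy, the forecaster argued that pi bonds become sigma bonds and a charge-separated dipole is discharged, so a strongly downhill step was expected.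

Convention for everything below: the level is ωB97M-V/def2-TZVP//B3LYP-D3(BJ)/def2-SVP in the gas phase and the energies are given in electronic energy, unless something else is named; a barrier is counted from the separated molecules. For the saddle point the calculation gives a barrier in electronic energy above the separated molecules at ωB97M-V/def2-TZVP//B3LYP-D3(BJ)/def2-SVP in the gas phase that comes to 3.6 kcal/mol. On the height of the climb, the blind forecast of 15.0 kcal/mol for the barrier in electronic energy above the separated molecules at ωB97M-V/def2-TZVP//B3LYP-D3(BJ)/def2-SVP in the gas phase lies 11.4 kcal/mol over the calculated value. The two sides are linked by a reaction energy in electronic energy between the separate, relaxed molecules of the two sides at ωB97M-V/def2-TZVP//B3LYP-D3(BJ)/def2-SVP in the gas phase that comes to -77.5 kcal/mol. The blind forecast of -56.0 kcal/mol for the reaction energy in electronic energy between the separate, relaxed molecules of the two sides at ωB97M-V/def2-TZVP//B3LYP-D3(BJ)/def2-SVP in the gas phase lies 21.5 kcal/mol over the calculated value.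

Now the kinds of energy. With the vibrational ground level included, I get a barrier in electronic energy with zero-point energy above the separated molecules at ωB97M-V/def2-TZVP//B3LYP-D3(BJ)/def2-SVP in the gas phase that comes to 4.7 kcal/mol. The enthalpy of activation is the enthalpy of the saddle point minus that of the starting molecules, thermal terms included. Here it is a barrier in enthalpy above the separated molecules at ωB97M-V/def2-TZVP//B3LYP-D3(BJ)/def2-SVP in the gas phase that comes to 4.4 kcal/mol. Next comes a barrier in free energy (harmonic, 1 atm) above the separated molecules at ωB97M-V/def2-TZVP//B3LYP-D3(BJ)/def2-SVP in the gas phase that comes to 16.6 kcal/mol, and as a shift, going from electronic energy to free energy (harmonic, 1 atm) at B3LYP-D3(BJ)/def2-SVP in the gas phase raises the barrier, counted from the separated molecules, by 13.1 kcal/mol. Treating the low modes differently leaves a barrier in free energy (low modes after Grimme, 1 atm) above the separated molecules at ωB97M-V/def2-TZVP//B3LYP-D3(BJ)/def2-SVP in the gas phase that comes to 17.6 kcal/mol. Changing the standard state yields a barrier in free energy (harmonic, 1 M) above the separated molecules at ωB97M-V/def2-TZVP//B3LYP-D3(BJ)/def2-SVP in the gas phase that comes to 14.7 kcal/mol, and with both changes there is a barrier in free energy (low modes after Grimme, 1 M) above the separated molecules at ωB97M-V/def2-TZVP//B3LYP-D3(BJ)/def2-SVP in the gas phase that comes to 15.7 kcal/mol.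

Last, same geometries, other levels: the barrier in electronic energy above the separated molecules in the gas phase, always with the saddle point and the minima on both sides as optimised at B3LYP-D3(BJ)/def2-SVP, comes to 1.4 kcal/mol at B3LYP-D3(BJ)/def2-SVP, 3.9 kcal/mol at B3LYP-D3(BJ)/def2-TZVP, 2.8 kcal/mol at M06-2X/6-311+G(d,p), 5.3 kcal/mol at ωB97X-D/def2-TZVP and 3.6 kcal/mol at ωB97M-V/def2-TZVP.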